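Notes on this one, going by the drawing, `C[C:6]1=[C:5](C=O)[C@@:2]2(Cl)[C:7](=O)[O:11][C@@H:8]1[CH:9]=[CH:3]2>>O=[C:7]=[O:11].C[c:6]1[cH:8][cH:9][cH:3][c:2](Cl)[c:5]1C=O`: C2 carries the chlorine, the neighbouring C5 carries the formyl group, and C6, next along, carries the methyl group. C8 carries one hydrogen. C2 and C8 are joined by three two-atom links: C3 and C9 with a double bond between them, C5 and C6 with a double bond between them, and C7 and O11, where C7 is a carbonyl carbon and O11 the ring oxygen of an ester unit. Now the reaction itself: C2-C7 breaks and C8-O11 breaks, and that third link leaves as carbon dioxide, with C7 keeping its carbonyl oxygen and gaining a double bond to O11. What stays behind is a new six-membered benzene ring. Its atoms are C2, C3, C9, C8, C6 and C5. C2-C3, C2-C5, C9-C8 and C8-C6, single as drawn in the starting molecule, gain double-bond character. Outside the ring, C2 now bears the chlorine alone and C8 its hydrogen alone. Of this reaction's class 47 reactions are computed by us and summarised on a card (the numbers of one class's reactions, counted together); each is, as drawn, a retro-Diels-Alder loss of carbon dioxide from the bicyclic adduct of a 2-pyrone and an alkyne; without exception they start from the adduct of 2-pyrone, or a 2-pyrone with one group at position 3, 4, 5 or 6, and a disubstituted alkyne; their size: 11 to 15 non-hydrogen atoms in all. The setting: electronic energy, ωB97M-V/def2-TZVP//B3LYP-D3(BJ)/def2-SVP, the gas phase; a barrier is measured from the minimum at the reactant end of the path. On the card the middle eight tenths of the barriers run from 16.9 kcal/mol to 21.3 kcal/mol, around a median of 19.2 kcal/mol. How far the median of the others carries as an estimate, the members show: left out in turn and given it, they are missed by 1.9 kcal/mol on the mean; for 68% of them it lies within two kcal/mol. Made without this reaction, the estimate is 19.2 kcal/mol. This reaction's own calculation finds a barrier of 20.7 kcal/mol. Of the card's barriers eight in ten fill a range, and this one lies inside it. At 1.5 kcal/mol too low, the estimate's miss is smaller than the card's mean error of 1.9 kcal/mol. At the saddle point, C2-C7: between 1.67 Å and 1.81 Å in eight of ten of the card's reactions, 1.73 Å by the card's estimate, 1.82 Å in the calculation; C8-O11: between 1.88 Å and 1.96 Å in eight of ten of the card's reactions, 1.93 Å by the card's estimate, 1.88 Å in the calculation.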